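What happens in this step, and how high is its barrier: `C=[C:2](C)[CH3:4].N[NH:6][CH:5]=O>>O=[CH:5][CH3:4].C=[C:2](C)[NH:6]N`?

Let us begin with what the drawing tells us. Partner A is `C=[C:2](C)[CH3:4]`, which bears C2 and C4, and partner B is `N[NH:6][CH:5]=O`, which bears C5 and N6. C2 is an alkene carbon: it carries a methylene end through its double bond, a second methyl group and C4, which is itself a methyl group. C5 is a formyl carbon, double-bonded to oxygen and carrying one hydrogen. Its neighbour N6 carries one hydrogen and a terminal amino group.

Now compare the two sides. C4-C5 and C2-N6 form, while C4-C2 and N6-C5 break. So C4 moves from C2 to C5, and N6 moves from C5 to C2. At the transition state the reacting atoms form a ring of four atoms. We will want to ask how far each bond has come, and by bond order is meant the Wiberg bond order in the IAO basis, by charge the IAO charge, at B3LYP-D3(BJ)/def2-SVP.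

From these structures the forecaster reasoned that a methyl group passing between two carbons should be costly, and that no polar activation would assist it. The forecaster pictured C4 roughly midway between C2 and C5. The forecaster expected C4-C2 to run further along than C4-C5, because the interaction at C5 should wait until the carbonyl carbon had pyramidalized.

Now look at the transition state itself. The optimised structure has lengths of 2.36 Å for C4-C5 and 1.53 Å for C2-N6 and 2.00 Å for C4-C2 and 1.54 Å for N6-C5 at the transition state. The two breaking bonds start from C4-C2 at 1.51 Å at the reactant end of the path and N6-C5 at 1.36 Å. The two forming bonds end at C4-C5 at 1.50 Å at the product end of the path and C2-N6 at 1.39 Å. The blind forecast of 2.10 Å for C4-C2 at the transition state was 0.10 Å too long, which counts as a hit. On the forming side, the forecast of 2.15 Å for C4-C5 was 0.21 Å too short.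

How far has each bond come? C4-C2 stands at 51% of its change in bond order, and C4-C5 stands at 19% of its change in bond order. Turning to the two bonds at C4, the blind forecast that C4-C2 would be further along than C4-C5 at the transition state holds: C4-C2 is further along than C4-C5 at the transition state. At N6, C2-N6 stands at 74% of its change in bond order at the transition state, and N6-C5 stands at 37% of its change in bond order. For that same pair, along the path C2-N6 changes before N6-C5. Along the path the bonds change in one stage, and the saddle point is central. Across the whole ring, on average the four forming and breaking bonds stand at 45% of their change in bond order at the transition state.

Which partner gives electrons? Partner B has given up 0.41 e of charge at the transition state, and partner A has taken up 0.41 e of charge at the transition state.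

Now we can ask about the height. For every energy from here on, the level is ωB97M-V/def2-TZVP//B3LYP-D3(BJ)/def2-SVP in the gas phase and the energies are given in electronic energy, unless something else is named; a barrier is counted from the separated molecules. The calculation gives a 99.0 kcal/mol barrier in electronic energy above the separated molecules at ωB97M-V/def2-TZVP//B3LYP-D3(BJ)/def2-SVP in the gas phase. The blind forecast of 72.0 kcal/mol for the barrier in electronic energy above the separated molecules at ωB97M-V/def2-TZVP//B3LYP-D3(BJ)/def2-SVP in the gas phase was 27.0 kcal/mol too low.

What does it cost to bend each partner into shape? In the calculation, the 90.6 kcal/mol of electronic energy to distort partner A, the 20.3 kcal/mol of electronic energy to distort partner B and the electronic interaction energy of -15.3 kcal/mol between them add up to the barrier of 95.6 kcal/mol in electronic energy above the separated molecules at B3LYP-D3(BJ)/def2-SVP in the gas phase.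

And where does the step end? The two products lie at a reaction energy in electronic energy between the separate, relaxed molecules of the two sides at ωB97M-V/def2-TZVP//B3LYP-D3(BJ)/def2-SVP in the gas phase that comes to 13.4 kcal/mol.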